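On seeing `O=[CH:2][N:6](O)C[C:3](=O)[OH:9]>>O=[C:3]1C[N:6]1O.O=[CH:2][OH:9]`, the forecaster thought of a four-centre exchange. As drawn, N6 carries a hydroxyl group and a formyl group whose carbon is C2, and one methylene carbon links N6 to the carboxyl carbon C3, which bears the hydroxyl oxygen O9. The bonds that change are four: N6-C3 forms, C2-O9 forms, C3-O9 breaks, N6-C2 breaks. The products are a three-membered ring made of N6, C3 and the methylene carbon, with C3 still a carbonyl carbon, and formic acid, which holds C2 and O9.

The forecaster reasoned that C2 would leave N6 and migrate onto O9 while N6 would close onto C3. The forecaster pictured O9 as the carrier of the formyl group. The link between N6 and C2 was expected to resist breaking, given lone-pair delocalisation into the formyl carbonyl. The new three-membered ring with its trigonal carbon should be expensive to close, and the reaction as a whole should be strongly uphill. The forecaster argued that a four-centre arrangement would force the nitrogen and oxygen lone pairs into poor overlap. The forecaster reasoned that the hydroxyl on nitrogen would make N6 a weaker nucleophile toward C3. The forecaster assumed that no hydrogen transfer would soften the exchange. The forecaster inferred one figure for the barrier from these costs. The forecaster reasoned that the transition state should resemble products of such energy. The forecaster pictured a late transition state, with the ring-forming bond from N6 to C3 largely made. It expected C3-O9 to be clearly stretched yet short of severed, and it expected C2-O9 to be fairly short already. It guessed one length for each of these two bonds.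

The discussion now turns to the calculation, and the first question is how high the step stands. Throughout, the level is ωB97M-V/def2-TZVP//B3LYP-D3(BJ)/def2-SVP in the gas phase and the energies are given in electronic energy, unless something else is named; a barrier is counted from the minimum at the reactant end of the path. The calculation assigns this step a barrier of 85.1 kcal/mol in electronic energy above the minimum at the reactant end of the path at ωB97M-V/def2-TZVP//B3LYP-D3(BJ)/def2-SVP in the gas phase. The blind forecast of 56.0 kcal/mol for the barrier in electronic energy above the minimum at the reactant end of the path at ωB97M-V/def2-TZVP//B3LYP-D3(BJ)/def2-SVP in the gas phase came out 29.1 kcal/mol too low. The same profile carries a 42.5 kcal/mol reaction energy in electronic energy between the minima at the two ends of the path at ωB97M-V/def2-TZVP//B3LYP-D3(BJ)/def2-SVP in the gas phase.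

The next question concerns the bonds themselves, beginning with the one that the carboxyl carbon gives up. The carboxyl group enters the step with C3-O9 measuring 1.34 Å at the reactant end of the path. The optimised saddle point has C3-O9 measuring 1.93 Å at the transition state. The forecast of 1.75 Å for C3-O9 came out 0.18 Å too short. In the formic acid that forms, the computed structure has C2-O9 measuring 1.31 Å at the product end of the path. The saddle point has C2-O9 measuring 1.61 Å at the transition state. For this new bond to O9, the forecast of 1.85 Å for C2-O9 came out 0.24 Å too long. C2-O9 at the transition state, 1.61 Å, is shorter than C3-O9, 1.93 Å. The reacting atoms form a ring of four atoms at the saddle point, with N6-C3 measuring 1.62 Å at the transition state and N6-C2 measuring 1.57 Å as its two other sides. At the two ends of the path, the computed structures have N6-C2 measuring 1.36 Å at the reactant end of the path and N6-C3 measuring 1.32 Å at the product end of the path.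

Lengths alone leave open how far each bond has come, and for that question the charges are IAO charges and the bond orders are of Wiberg's kind, in the IAO basis, at B3LYP-D3(BJ)/def2-SVP. The bond order of N6-C3 at the transition state, 0.62, and that of C2-O9, 0.63, are about the same. The bond order of N6-C2 at the transition state, 0.72, is larger than that of C3-O9, 0.34. O9, the atom that changes partner, goes from a charge of -0.47 e on O9 at the reactant end of the path to a charge of -0.53 e on O9 at the transition state. C2 goes from a charge of 0.28 e on C2 at the reactant end of the path to a charge of 0.36 e on C2 at the transition state. How far has each bond come at the saddle point? N6-C3 has made 49% of its change in bond order, and C2-O9 has made 51% of its change in bond order. C3-O9 has made 69% of its change in bond order, while N6-C2 has made 41% of its change in bond order. The path runs in one stage. Along the path C2-O9 and N6-C3 change together, and along the path N6-C2 lags behind C3-O9. On average the four forming and breaking bonds stand at 52% of their change in bond order at the transition state. The blind forecast that the transition state would be late does not hold: the saddle point is central.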